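The bonds to be made in `COC(=O)[c:3]1[n:2][n:8][cH:7][n:9][n:6]1.C1CC1[C:5]#[CH:1]>>COC(=O)[C@@:3]12[N:2]=[N:8][C@@H:7]([N:9]=[N:6]1)[CH:1]=[C:5]2C1CC1` are C3-C5 and C7-C1, and no bond has to be broken outright. As drawn, from left to right, this step is a Diels-Alder reaction of an azine with an alkyne. The azine `COC(=O)[c:3]1[n:2][n:8][cH:7][n:9][n:6]1` is a tetrazine, a six-membered ring that runs C3, N2, N8, C7, N9, N6, with four nitrogen atoms and two carbon atoms. Each ring carbon has two ring nitrogens as neighbours, and the two carbons are not bonded to each other. C3 bears a methyl ester group, attached through the ester carbon, and C7 bears a hydrogen. The alkyne `[CH:1]#[C:5]C1CC1` is terminal: C1 bears a hydrogen, and C5 bears a cyclopropyl ring. The new bond C3-C5 joins the two reacting carbons that carry carbon substituents, and the new bond C7-C1 joins the two that carry hydrogen. Within the azine ring, C3-N2, C3-N6, N8-C7 and N9-C7 each drops to a single bond, while N2-N8 and N6-N9 each rises to a double bond. The triple bond C5-C1 becomes a double bond. The product `COC(=O)[C@:3]12[N:2]=[N:8][C@H:7]([CH:1]=[C:5]1C1CC1)[N:9]=[N:6]2` is a bicycle with C3 and C7 as its bridgeheads, linked by three bridges of two atoms each: N2 and N8, N6 and N9, C5 and C1. C3 now bears the ester group and three ring atoms, and C7 bears a hydrogen and three ring atoms. Gas phase, electronic energies, barriers from the separated molecules; the geometries come from B3LYP-D3(BJ)/def2-SVP. From B3LYP-D3(BJ)/def2-SVP to ωB97M-V/def2-TZVP this step's barrier goes from 7.4 kcal/mol to 13.3 kcal/mol: by +5.9 kcal/mol. Computed alike, 182 steps of its class show a median move of +4.5 kcal/mol; between +3.6 kcal/mol and +5.9 kcal/mol fall eight of ten moves: this step lies at the upper edge of that span. Take what B3LYP-D3(BJ)/def2-SVP gives for the barrier of a next step computed alike, add the class's median, and the result estimates the ωB97M-V/def2-TZVP barrier within an allowance of 1.4 kcal/mol: no fewer than eight of ten counted steps lay within the allowance. This step's own barriers, 7.4 kcal/mol at B3LYP-D3(BJ)/def2-SVP and 13.3 kcal/mol at ωB97M-V/def2-TZVP, differ by 5.9 kcal/mol; counting the median in, the sum is 11.9 kcal/mol, the distance 1.4 kcal/mol: within the allowance. This step belongs to the 182 steps counted.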